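`c1cc(NS(C[C@@]23C(=O)[C:8](=[CH2:5])[C@H](C3(C)C)CC2)(=O)=O)ccc1OC.C[CH:1]C`

The bonds to watch are C5-C1 and C5-C8, in the reaction as drawn: `c1cc(NS(C[C@@]23C(=O)[C:8](=[CH2:5])[C@H](C3(C)C)CC2)(=O)=O)ccc1OC.C[CH:1]C>>c1c(OC)ccc(NS(=O)(C[C@@]23C(C)([C@H](CC3)[C:8]([CH2:5][CH:1](C)C)C2=O)C)=O)c1`

C5-C1 forms, between the methylene carbon C5 of the substrate and the radical carbon C1 of the isopropyl radical. No bond breaks. C5-C8, the double bond of the substrate, becomes single in the product. As drawn, the step is an addition of a carbon radical at the methylene end of an alkene that bears a carbonyl group.

Which groups stand on the reacting atoms? In the substrate, C5 carries two hydrogens and is otherwise bonded only to C8. C1 carries one hydrogen and two methyl groups. C8 is bonded to the ketone carbon and to a bridgehead carbon of the bicyclic skeleton. The sulfonamide arm, with its methoxyphenyl ring, stands on the other bridgehead, on the other side of the ketone. In the product, C8 is the radical centre, with three carbon neighbours.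

How long is the forming bond at the transition state, and what has become of the double bond there? The optimised transition state has C5-C1 measuring 2.37 Å in the transition structure, alongside C5-C8 measuring 1.35 Å in the transition structure.

What do the two sides of the step show for comparison? The substrate has C5-C8 measuring 1.32 Å in the path's first minimum. In the product that bond shows C5-C8 at 1.48 Å at the path's end, next to C5-C1 measuring 1.55 Å at the path's product end.

What does the step cost, and where does it come out? For the energies, the zero is the complex of the two partners, with gas-phase electronic energy. The origin of energies and structures is the neural network potential OrbMol v2. Reaching the transition state costs a barrier of 4.6 kcal/mol. The step as a whole comes out with a reaction energy that comes to -29.9 kcal/mol between the path's two minima. One conformer and arrangement of the partners was followed, and a lower one is not ruled out. The potential was fitted to ωB97M-V with def2-TZVPD.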